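I start with what is drawn. The reactant is `N[C:6]1=[N:8][O:9][C:2](=O)C1`. It is a ring of five atoms. C6 carries an amino group and is doubly bonded to N8. N8 is bonded to O9. O9 is bonded to C2, and C2 is a carbonyl carbon. A methylene group links C2 back to C6 and closes the ring.

Now the product, `N[C@@:6]12C[C:2](=O)[N:8]1[O:9]2`. C6 still carries the amino group. The methylene group is still between C6 and C2, and C2 still has its carbonyl oxygen. The rest has been rewired. I go bond by bond.

C2-O9 breaks, so the ring oxygen leaves the carbonyl carbon. C2-N8 forms, so the carbonyl carbon is handed over to the nitrogen next door. C6-O9 forms, so the oxygen lands on the amino-bearing carbon. C6-N8 drops to a single bond. N8 and O9 stay bonded throughout.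

I count rings in the drawn product. C6, the methylene carbon, C2 and N8 make a ring of four atoms. C6, N8 and O9 make a ring of three atoms. The two rings share C6 and N8. One ring has become two fused ones.

At the saddle point the reacting atoms C2, N8, C6 and O9 form a ring of four atoms.

The questions come next. How high is the barrier of this step? How much does that number move when the same saddle point and the same minima are evaluated at another level? What does the dispersion term contribute? Where does the product end lie?

Before any energy I fix the convention: the level is B3LYP-D3(BJ)/def2-SVP in the gas phase and the energies are given in electronic energy, unless something else is named; a barrier is counted from the minimum at the reactant end of the path.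

For the climb at the geometry's own level, the calculation finds a barrier of 82.0 kcal/mol in electronic energy above the minimum at the reactant end of the path at B3LYP-D3(BJ)/def2-SVP in the gas phase. The other end of the path lies at a reaction energy of 51.3 kcal/mol in electronic energy between the minima at the two ends of the path at B3LYP-D3(BJ)/def2-SVP in the gas phase.

I move on to the second level. That leaves a barrier of 81.4 kcal/mol in electronic energy above the minimum at the reactant end of the path at B3LYP/def2-SVP//B3LYP-D3(BJ)/def2-SVP in the gas phase. In terms of the shift, at B3LYP-D3(BJ)/def2-SVP, in electronic energy, the D3(BJ) dispersion term moves the barrier, counted from the minimum at the reactant end of the path, by 0.6 kcal/mol, which counts as about the same. The product end now comes with a reaction energy of 50.8 kcal/mol in electronic energy between the minima at the two ends of the path at B3LYP/def2-SVP//B3LYP-D3(BJ)/def2-SVP in the gas phase.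

Next level. The single points give a barrier of 80.6 kcal/mol in electronic energy above the minimum at the reactant end of the path at M06-2X/def2-TZVP//B3LYP-D3(BJ)/def2-SVP in the gas phase. Set against the starting value, going from B3LYP-D3(BJ)/def2-SVP to M06-2X/def2-TZVP//B3LYP-D3(BJ)/def2-SVP, in electronic energy in the gas phase, lowers the barrier, counted from the minimum at the reactant end of the path, by 1.4 kcal/mol. Beside it stands a reaction energy of 46.7 kcal/mol in electronic energy between the minima at the two ends of the path at M06-2X/def2-TZVP//B3LYP-D3(BJ)/def2-SVP in the gas phase.

One level remains. Here I get a barrier of 78.8 kcal/mol in electronic energy above the minimum at the reactant end of the path at ωB97M-V/def2-TZVP//B3LYP-D3(BJ)/def2-SVP in the gas phase. The product end comes out as a reaction energy of 46.6 kcal/mol in electronic energy between the minima at the two ends of the path at ωB97M-V/def2-TZVP//B3LYP-D3(BJ)/def2-SVP in the gas phase. As for the shift, going from B3LYP-D3(BJ)/def2-SVP to ωB97M-V/def2-TZVP//B3LYP-D3(BJ)/def2-SVP, in electronic energy in the gas phase, lowers the barrier, counted from the minimum at the reactant end of the path, by 3.2 kcal/mol.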